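`C[CH:3]=[N+:6]=[N-:7].c1coc(C[C:1]#[CH:2])n1`

The ring in which the bonds change has five atoms: C3, N6 and N7 from diazoethane, C2 and C1 from the alkyne. The reaction as drawn is `C[CH:3]=[N+:6]=[N-:7].c1coc(C[C:1]#[CH:2])n1>>C[C@@H:3]1[N:6]=[N:7][CH:2]=[C:1]1Cc1ncco1`. Diazoethane is a chain of C3, N6 and N7, with a methyl group and a hydrogen on C3; N6 carries the formal positive charge and N7 the formal negative charge. The alkyne has a hydrogen on C2 and a methylene group on C1, and that methylene group joins C1 to an oxazole ring, at the ring carbon that stands between its oxygen and its nitrogen. The new bond C3-C1 forms at the carbon end of the chain, and the new bond N7-C2 forms at the nitrogen end, which closes the ring. In the same step, C3-N6 drops to a single bond and C1-C2 drops to a double bond. What is new in the product is the five-membered ring, with N6 and N7 side by side in it and C3 now a saturated carbon.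

We have computed 44 reactions of this reaction's class ourselves and counted them into a card (the numbers of one class's reactions, counted together); as drawn, each of them is a 1,3-dipolar cycloaddition of a diazo compound to an alkyne; without exception they pair a diazo compound with a terminal alkyne; where a reaction has more than one path, the card counts the one that bonds the substituted carbon of the alkyne to the carbon end of the dipole. All energies here are electronic, at ωB97M-V/def2-TZVP//B3LYP-D3(BJ)/def2-SVP in the gas phase, and a barrier is measured from the separated molecules. Half of the card's barriers lie under 15.3 kcal/mol, half over it; the middle eight tenths reach from 12.3 kcal/mol to 18.8 kcal/mol. As an estimate for a member left out, the median of the others has a mean absolute error of 2.6 kcal/mol; for 55% of the members it lies within two kcal/mol. For this reaction, left out of the count, the card says 15.6 kcal/mol. This reaction's barrier from the calculation itself is 12.6 kcal/mol. The range of eight in ten of the card's barriers has this one inside it. The estimate is 3.0 kcal/mol too high; this miss is about as large as the card's mean error, 2.6 kcal/mol. At the saddle point, for C3-C1 the card's middle eight tenths run from 2.24 Å to 2.34 Å, the card's estimate is 2.27 Å, the calculated length 2.28 Å; for N7-C2 the card's middle eight tenths run from 2.12 Å to 2.33 Å, the card's estimate is 2.30 Å, the calculated length 2.31 Å.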